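`FC(F)[C:8]([O:7][CH2:1][CH:6]=[CH2:4])=[S:3]`

Let us look at what sits on C8 in `FC(F)[C:8]([O:7][CH2:1][CH:6]=[CH2:4])=[S:3]>>FC(F)[C:8](=[O:7])[S:3][CH2:4][CH:6]=[CH2:1]`: a difluoromethyl group, S3 by a double bond and O7 by a single bond. O7 carries the allyl chain through C1, and C6 links C1 to the terminal carbon C4 by a double bond. Reading across the arrow, we need S3-C4 to form and O7-C1 to break. C8-O7 rises to a double bond and S3-C8 drops to a single bond. On the chain, C1-C6 rises to a double bond and C6-C4 drops to a single bond.

As drawn, from left to right, this step is a concerted [3,3] rearrangement of an O-allylic thiono compound to the S-allylic thiolo compound. The six reacting atoms make a ring at the transition state, and the calculation finds it a chair.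

From these structures a forecaster would weigh the bonds being traded. The forecaster reasoned that a carbon-oxygen double bond should be far stronger than a carbon-sulfur double bond. The forecaster expected this gain to outweigh the trade of a carbon-oxygen single bond for a weaker carbon-sulfur single bond. The forecaster expected the allyl contribution to nearly cancel, and it expected a clearly downhill reaction. For the climb, the forecaster argued that a soft, polarizable sulfur should reach C4 easily. It reasoned that the neighbouring thiocarbonyl should weaken the breaking O7-C1. It reasoned that the difluoromethyl group should make O7 a better leaving group and shave a little off the barrier.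

To put a number on the climb, we fix our convention: what follows is electronic energy at ωB97M-V/def2-TZVP on geometries from B3LYP-D3(BJ)/def2-SVP in the gas phase wherever nothing else is named, with each barrier counted from the reactant at its lowest located minimum. The calculation gives a 30.7 kcal/mol barrier in electronic energy above the reactant at its lowest located minimum at ωB97M-V/def2-TZVP//B3LYP-D3(BJ)/def2-SVP in the gas phase. The blind forecast of 26.0 kcal/mol for the barrier in electronic energy above the reactant at its lowest located minimum at ωB97M-V/def2-TZVP//B3LYP-D3(BJ)/def2-SVP in the gas phase was 4.7 kcal/mol too low.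

Now we go through the kinds of energy. Zero-point energy is the vibrational energy that a molecule keeps even at the bottom of its well. With that term included, we write a 29.5 kcal/mol barrier in electronic energy with zero-point energy above the reactant at its lowest located minimum at ωB97M-V/def2-TZVP//B3LYP-D3(BJ)/def2-SVP in the gas phase. Enthalpy brings a 29.1 kcal/mol barrier in enthalpy above the reactant at its lowest located minimum at ωB97M-V/def2-TZVP//B3LYP-D3(BJ)/def2-SVP in the gas phase. Free energy comes next, as a 30.9 kcal/mol barrier in free energy (harmonic, 1 atm) above the reactant at its lowest located minimum at ωB97M-V/def2-TZVP//B3LYP-D3(BJ)/def2-SVP in the gas phase. Turning to the low modes, we have a 30.3 kcal/mol barrier in free energy (low modes after Grimme, 1 atm) above the reactant at its lowest located minimum at ωB97M-V/def2-TZVP//B3LYP-D3(BJ)/def2-SVP in the gas phase. Switching the standard state, we read a 30.9 kcal/mol barrier in free energy (harmonic, 1 M) above the reactant at its lowest located minimum at ωB97M-V/def2-TZVP//B3LYP-D3(BJ)/def2-SVP in the gas phase and a 30.3 kcal/mol barrier in free energy (low modes after Grimme, 1 M) above the reactant at its lowest located minimum at ωB97M-V/def2-TZVP//B3LYP-D3(BJ)/def2-SVP in the gas phase.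

Next we keep the geometries and change the method. With the saddle point and the minima on both sides kept as optimised at B3LYP-D3(BJ)/def2-SVP, the barrier in electronic energy above the reactant at its lowest located minimum in the gas phase comes to 25.9 kcal/mol at B3LYP-D3(BJ)/def2-SVP, 24.8 kcal/mol at B3LYP-D3(BJ)/def2-TZVP, 30.4 kcal/mol at M06-2X/6-311+G(d,p), 32.6 kcal/mol at ωB97X-D/def2-SVP and 30.7 kcal/mol at ωB97M-V/def2-TZVP. Beside that list we note that going from B3LYP-D3(BJ)/def2-SVP to B3LYP-D3(BJ)/def2-TZVP//B3LYP-D3(BJ)/def2-SVP, in electronic energy in the gas phase, lowers the barrier, counted from the reactant at its lowest located minimum, by 1.1 kcal/mol. We note too that going from B3LYP-D3(BJ)/def2-SVP to M06-2X/6-311+G(d,p)//B3LYP-D3(BJ)/def2-SVP, in electronic energy in the gas phase, raises the barrier, counted from the reactant at its lowest located minimum, by 4.5 kcal/mol. For the remaining functional, going from B3LYP-D3(BJ)/def2-SVP to ωB97X-D/def2-SVP//B3LYP-D3(BJ)/def2-SVP, in electronic energy in the gas phase, raises the barrier, counted from the reactant at its lowest located minimum, by 6.7 kcal/mol.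

That leaves the place where the step leads. The path ends with a reaction energy of -13.6 kcal/mol in electronic energy between the minima at the two ends of the path at ωB97M-V/def2-TZVP//B3LYP-D3(BJ)/def2-SVP in the gas phase. The geometry's own method has a reaction energy of -12.4 kcal/mol in electronic energy between the minima at the two ends of the path at B3LYP-D3(BJ)/def2-SVP in the gas phase. We also write down a reaction energy of -11.9 kcal/mol in electronic energy between the separate, relaxed molecules of the two sides at ωB97M-V/def2-TZVP//B3LYP-D3(BJ)/def2-SVP in the gas phase. The blind forecast of -17.0 kcal/mol for the reaction energy in electronic energy between the separate, relaxed molecules of the two sides at ωB97M-V/def2-TZVP//B3LYP-D3(BJ)/def2-SVP in the gas phase was 5.1 kcal/mol too low.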